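`C=CC[N+:2](=[CH2:5])[O-:7].N#CC[CH:3]=[CH2:1]`

Let us start with the ring, colleagues. Five atoms take part: C5, N2 and O7 from one molecule, C3 and C1 from the other. We draw `C=CC[N+:2](=[CH2:5])[O-:7]` on the left, where N2 carries the formal positive charge, is doubly bonded to the methylene carbon C5 and singly bonded to the negatively charged O7; an allyl group hangs on N2 as a bystander. On the right we draw `N#CC[CH:3]=[CH2:1]`, with the terminal methylene C1 doubly bonded to C3, and C3 carrying the chain that ends in the cyano group.

The product is `C=CC[N:2]1[CH2:5][CH2:1][C@H:3](CC#N)[O:7]1`, a saturated ring of five atoms. Reading the two drawings against each other, C5-C1 forms and O7-C3 forms. C5-N2 drops to a single bond, and C1-C3 drops to a single bond as well. The charges on N2 and O7 are gone in the product as drawn. The arrangement at the saddle point is the endo one.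

What do we want to know? How long are the two new bonds at the top of the climb, and what bond orders do they carry there? Where in the bond-changing stretch does the transition state lie? How high is the barrier? And does the path pass through any resting place between the two ends?

Two conventions go up in the corner of the board, and then we walk. For the bonding measures, charges are IAO charges and bond orders are Wiberg bond orders in the IAO basis. For the energies, the level is B3LYP-D3(BJ)/def2-SVP in the gas phase and the energies are given in electronic energy, unless something else is named; a barrier is counted from the complex of the two partners.

Now we follow the path from the reactant side and stop in the middle of the stretch, with our eyes on the two gaps that close the ring, the carbon-carbon one and the oxygen-carbon one. In the calculation, 50% into the stretch of the path in which the bonds change, the electronic energy at B3LYP-D3(BJ)/def2-SVP in the gas phase stands at 14.9 kcal/mol above the complex of the two partners; C5-C1 is 2.14 Å long (bond order 0.41), O7-C3 is 2.15 Å long (0.32).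

Where is the saddle point relative to this stop? On the computed path, the transition state lies at 51% of the stretch of the path in which the bonds change. As for its character, judged by how far the bond changes have come, the transition state is early.

How high is that top? The path's own level yields a barrier of 14.9 kcal/mol in electronic energy above the complex of the two partners at B3LYP-D3(BJ)/def2-SVP in the gas phase. A single-point energy on the same geometry yields a barrier of 18.2 kcal/mol in electronic energy above the complex of the two partners at ωB97M-V/def2-TZVP//B3LYP-D3(BJ)/def2-SVP in the gas phase.

Is there a pause anywhere along the way? Over its whole length, the path has a single stage.

When does each new bond reach its midpoint? For the carbon-carbon contact, C5-C1 is half changed at 55% of the stretch of the path in which the bonds change. For the oxygen-carbon contact, O7-C3 is half changed at 61% of that stretch.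

We move on past the top, toward the product, and look once more at the same two distances and at the energy that goes with them. On the product side, 76% into the stretch of the path in which the bonds change, the electronic energy at B3LYP-D3(BJ)/def2-SVP in the gas phase stands at 2.8 kcal/mol above the complex of the two partners; C5-C1 is 1.77 Å long (bond order 0.82), O7-C3 is 1.88 Å long (0.65).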